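The forecaster saw the structures, the bonds that change, the level and the medium. It saw no number of the calculation.

What do the structures show? The step as drawn is `COc1cccc([N:1]=[N+:5]=[N-:4])c1.C/[CH:6]=[CH:8]\C=O>>COc1cccc([N:1]2[N:5]=[N:4][C@H:8](C=O)[C@@H:6]2C)c1`. As drawn, from left to right, this step is a 1,3-dipolar cycloaddition of an azide to an alkene. Partner A is `COc1cccc([N:1]=[N+:5]=[N-:4])c1`, which bears N1, N4 and N5, and partner B is `C/[CH:6]=[CH:8]\C=O`, which bears C6 and C8. N1 carries the aryl ring, C6 carries the methyl group and C8 carries the aldehyde group. Two bonds form, N1-C6 and N4-C8, and the product holds a five-membered ring of N1, N5, N4, C8 and C6.

What did the forecaster make of this? The forecaster reasoned that the methoxy group would raise the occupied frontier orbital of partner A and that the aldehyde group would lower the empty orbital of partner B. The forecaster mistook N4 for the more nucleophilic end of the azide, which is the aryl-bearing N1, and C8 for the most electrophilic site of partner B, whose electrophilic alkene carbon is C6. The forecaster therefore thought that the main electron flow would run through N4-C8, so that this bond should be the shorter one. N1-C6 was expected to lag because N1, on the same mistaken premise, should be the less reactive end and because the methyl group on C6 should disfavor attack there. The forecaster expected the cis geometry and the s-cis aldehyde group to add to the barrier, and it expected the start from the complex to add a further amount. It concluded that the transition state should be central.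

How many stages does the path have? The path runs in one stage.

How long are the forming bonds at the saddle point? The optimised structure has an N1-C6 distance of 2.06 Å at the transition state. The forecast of 2.30 Å for N1-C6 turned out 0.24 Å too long. The second contact comes out as an N4-C8 distance of 2.18 Å. The forecast of 2.10 Å for N4-C8 turned out 0.08 Å too short, which counts as a hit. But the forecast that N4-C8 would be the shorter forming bond does not hold.

The bond orders are of Wiberg's kind, in the IAO basis and the charges are IAO charges, at B3LYP-D3(BJ)/def2-SVP. How far have the forming bonds come at the saddle point? The bond order of N1-C6 at the transition state, 0.38, and that of N4-C8, 0.34, are about the same. Three further bonds stand at a bond order of 1.37 for N1-N5 at the transition state, a bond order of 1.41 for C6-C8 and a bond order of 2.10 for N5-N4. N1-C6 has covered 40% of the way to its product bond order, and N4-C8 has covered 35% of the way to its product bond order. The two forming bonds have made 37% of their change in bond order on average. The blind forecast that the transition state would be central does not hold: the saddle point is early.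

Which pair of frontier orbitals lies closer? The calculation places the HOMO of partner A at -6.1 eV at B3LYP-D3(BJ)/def2-SVP and the LUMO of partner B at -1.9 eV at B3LYP-D3(BJ)/def2-SVP. The gap from the HOMO of partner B to the LUMO of partner A at B3LYP-D3(BJ)/def2-SVP, 5.8 eV, is larger than the gap from the HOMO of partner A to the LUMO of partner B at B3LYP-D3(BJ)/def2-SVP, 4.2 eV.

What does the step cost, and what does it return? Unless the sentence names something else, read every energy as enthalpy at ωB97M-V/def2-TZVP on geometries from B3LYP-D3(BJ)/def2-SVP in the gas phase and every barrier as measured from the complex of the two partners. Between its two ends the step has a reaction energy that comes to -19.1 kcal/mol between the minima at the two ends of the path, in enthalpy at ωB97M-V/def2-TZVP//B3LYP-D3(BJ)/def2-SVP in the gas phase. The shape of the saddle point comes at a price for each partner, and the electronic distortion energy of partner B at B3LYP-D3(BJ)/def2-SVP in the gas phase, 7.9 kcal/mol, is smaller than that of partner A, 21.7 kcal/mol. The 21.7 kcal/mol of electronic energy to distort partner A, the 7.9 kcal/mol of electronic energy to distort partner B and the electronic interaction energy of -18.7 kcal/mol between them add up to the barrier of 10.9 kcal/mol in electronic energy above the separated molecules at B3LYP-D3(BJ)/def2-SVP in the gas phase.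

How high is the climb from the complex? In the calculation the step has a 23.2 kcal/mol barrier above the complex of the two partners, in enthalpy at ωB97M-V/def2-TZVP//B3LYP-D3(BJ)/def2-SVP in the gas phase. The blind forecast of 21.0 kcal/mol for the barrier in enthalpy above the complex of the two partners at ωB97M-V/def2-TZVP//B3LYP-D3(BJ)/def2-SVP in the gas phase turned out 2.2 kcal/mol too low.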